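We have on the board an aminal carbon that carries two methyl groups, a free amino group and an amino nitrogen bonded to a vinyl group: `C=[CH:6][NH:9][C:1](C)(C)[NH2:3]>>C=[C-:6][NH+:9]=[C:1](C)C.[NH3:3]`. As drawn, the products are ammonia and a species with a formally negative vinyl carbon next to an iminium nitrogen. N3-H6 forms, while C6-H6 and C1-N3 break. On the far side, the product end of the path is one complex in which the product molecules lie side by side.

Atom by atom, the IAO charge, at B3LYP-D3(BJ)/def2-SVP, in e at the reactant end of the path, then at the transition state, then at the product end: C6 -0.02, -0.32, -0.26; H6 0.15, 0.24, 0.24; N3 -0.55, -0.56, -0.73; C1 0.26, 0.27, 0.15; N9 -0.34, -0.26, -0.11. C6 is the vinyl carbon bonded to the bridging nitrogen N9, and it carries H6 at the start; among the named atoms C6 has become more negative by 0.30 e on the way to the transition state, more than any other. Signs left aside, there is more charge on the named atoms at the transition state than at the reactant end of the path or at the product end.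

Bond by bond, the Wiberg order (IAO basis, at B3LYP-D3(BJ)/def2-SVP) at the reactant end of the path, the transition state, the product end: N3-H6 0.01, 0.68, 0.89; C6-H6 0.92, 0.24, 0.05; C1-N3 1.00, 0.44, 0.01; C1-N9 0.97, 1.34, 1.54. C6-H6 is the bond of the vinyl carbon to its hydrogen, and C1-N3 joins the carbon with the two methyl groups to the free amino group; at the transition state C6-H6, which breaks, has gone through 78% of its change in bond order, the most among the bonds that form or break, and C1-N3, which breaks, through 57%, the least. The synchronicity at the transition state is 0.90: it is counted only over the bonds that form or break (N3-H6, C6-H6 and C1-N3), not over those that only change their order, and 1 would mean that all of them have gone through the same share of their change in bond order. The transition state has a single imaginary frequency of 441i cm-1; of the stretching of the three forming and breaking bonds in that mode C6-H6 makes up the largest share, 48%.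

For this passage of H6 from the vinyl carbon to the departing amino nitrogen, our calculation gives a barrier of 69.8 kcal/mol in electronic energy above the minimum at the reactant end of the path at ωB97M-V/def2-TZVP//B3LYP-D3(BJ)/def2-SVP in the gas phase.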